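`C[CH:4]=[CH2:9].N[CH:3](O)[CH3:7]`

Two bonds must form, C4-H3 and C9-H7. Two bonds must break, H3-C3 and H7-C7. I write the step out to keep the labels straight: `C[CH:4]=[CH2:9].N[CH:3](O)[CH3:7]>>N[C:3](O)=[CH2:7].C[CH2:4][CH3:9]`.

I start with the hydrogen source, `N[CH:3](O)[CH3:7]`. C3 carries the amino group, the hydroxyl group and H3. Its neighbour C7 is a methyl carbon and carries H7. The two hydrogens leave from adjacent carbons. C3-C7 rises to a double bond, and what remains is `C=C(N)O`.

Now the other molecule, `C[CH:4]=[CH2:9]`. C4 and C9 are the two alkene carbons. C4 takes H3 and C9 takes H7. C4-C9 drops to a single bond, and the product is `CCC`.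

I count the reacting atoms: C3, H3, C4, C9, H7, C7. At the saddle point they form a ring of six atoms. Both hydrogens change hands in the same step.

That settles what happens. Now I need energies, and a convention comes with them: energies are given in electronic energy at B3LYP-D3(BJ)/def2-SVP in the gas phase, unless something else is named, and a barrier is counted from the separated molecules. The saddle point and the minima on both sides were optimised at B3LYP-D3(BJ)/def2-SVP. Every other level is a single point on those geometries.

How high is the barrier at the level of the geometries? For this I have a barrier of 44.1 kcal/mol in electronic energy above the separated molecules at B3LYP-D3(BJ)/def2-SVP in the gas phase. And where do the products lie? The same calculation yields a reaction energy of -8.7 kcal/mol in electronic energy between the separate, relaxed molecules of the two sides at B3LYP-D3(BJ)/def2-SVP in the gas phase.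

What does the number look like once the dispersion term is left out? The single points give a barrier of 49.6 kcal/mol in electronic energy above the separated molecules at B3LYP/def2-SVP//B3LYP-D3(BJ)/def2-SVP in the gas phase. Stated as a shift, at B3LYP-D3(BJ)/def2-SVP, in electronic energy, the D3(BJ) dispersion term lowers the barrier, counted from the separated molecules, by 5.5 kcal/mol. For the two sides of the step I note a reaction energy of -8.8 kcal/mol in electronic energy between the separate, relaxed molecules of the two sides at B3LYP/def2-SVP//B3LYP-D3(BJ)/def2-SVP in the gas phase.

One level is still open. What does it say about the same saddle point? Here I find a barrier of 54.7 kcal/mol in electronic energy above the separated molecules at ωB97M-V/def2-TZVP//B3LYP-D3(BJ)/def2-SVP in the gas phase. Beside it stands a reaction energy of -6.7 kcal/mol in electronic energy between the separate, relaxed molecules of the two sides at ωB97M-V/def2-TZVP//B3LYP-D3(BJ)/def2-SVP in the gas phase. Against the level of the geometries, in electronic energy in the gas phase, the change from B3LYP-D3(BJ)/def2-SVP to ωB97M-V/def2-TZVP//B3LYP-D3(BJ)/def2-SVP raises the barrier, counted from the separated molecules, by 10.6 kcal/mol.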